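`CO[C:9](=[CH2:4])[O:6][CH2:2]/[CH:8]=[CH:5]/C1OCCO1>>CO[C:9]([CH2:4][C@@H:5](C1OCCO1)[CH:8]=[CH2:2])=[O:6]`

`CO[C:9](=[CH2:4])[O:6][CH2:2]/[CH:8]=[CH:5]/C(C)=O>>CO[C:9]([CH2:4][C@@H:5](C(C)=O)[CH:8]=[CH2:2])=[O:6]`

The two reactions drawn here belong to one class: read from left to right, each is a Claisen-type [3,3]-sigmatropic rearrangement of an allyl vinyl or allyl aryl ether, sulfide or amine.

Single change between the two structures: the group on C5. In the 1,3-dioxolan-2-yl member it is a five-membered ring with two oxygens, attached to C5 through the ring carbon between those oxygens. In the acetyl member it is a methyl ketone unit, attached to C5 through its carbonyl carbon. Everything else is identical, so one description covers both.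

Reactant, atom by atom: C9 carries a methoxy group, a double bond to the methylene carbon C4, and O6. O6 links C9 to the methylene carbon C2, C2 is bonded to C8, and C8 has a double bond to C5. Reacting atoms in ring order: C4, C9, O6, C2, C8, C5.

In both members C4-C5 forms and O6-C2 breaks. C9-O6 rises to a double bond and C2-C8 rises to a double bond, while C4-C9 drops to a single bond and C8-C5 drops to a single bond.

Note for later: the changed group sits directly on C5, an atom that gains a bond.

Products: both are methyl esters, with O6 now the carbonyl oxygen on C9. C4 is a methylene between C9 and C5, and C5 carries a hydrogen, the changed group, and a vinyl group made of C8 and C2.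

Each structure is the one optimised in the gas phase, and the solvent model is laid on it by a single point; either member's barrier starts from the reactant at its lowest located minimum; the barriers are told in electronic energy, all of them at B3LYP-D3(BJ)/def2-SVP; at 1.0 kcal/mol or less a gap counts as too close to call. The members are compared by their boat transition states, and the chair ones are left out.

In the gas phase one finds a barrier of 19.8 kcal/mol for the 1,3-dioxolan-2-yl member and of 22.0 kcal/mol for the acetyl member; the 1,3-dioxolan-2-yl member's is the lower by 2.2 kcal/mol.

For the 1,3-dioxolan-2-yl member the barrier in a conductor-like polarizable continuum model of acetonitrile is 20.0 kcal/mol, for the acetyl member it is 21.5 kcal/mol; the gap is 1.5 kcal/mol, and the lower barrier is the 1,3-dioxolan-2-yl member's.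

From the gas phase to the conductor-like model of acetonitrile the 1,3-dioxolan-2-yl member's barrier moves by +0.2 kcal/mol and the acetyl member's by -0.5 kcal/mol; the acetyl member's barrier less the 1,3-dioxolan-2-yl member's makes a gap of +2.2 kcal/mol before the change and of +1.5 kcal/mol after, a move of 0.7 kcal/mol.

Across 1,479 counted pairs of 1,517 reactions in this class, the sizes of the moves have these medians: 1.3 kcal/mol for a barrier, 0.4 kcal/mol for a gap; for eight of ten gaps the move is 1.0 kcal/mol or less; 855 of the pairs have a gap that is called in the gas phase: in the conductor-like model of acetonitrile the order is kept in 730 of these, turned round in 1 and too close to call in 124; the count holds this pair too.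

If a further pair of this class is in question, what the gap is in the gas phase serves as the estimate in the conductor-like model of acetonitrile, and 1.0 kcal/mol is what eight of ten keep within; a barrier by itself moves by 1.3 kcal/mol in the median, at least twice as far as a gap (0.4 kcal/mol); these numbers leave aside how near the continuum model comes to the truth.

This pair's gap moves by 0.7 kcal/mol, within the 1.0 kcal/mol that eight of ten keep; the order of the two holds, with the 1,3-dioxolan-2-yl member the lower in the gas phase as in the conductor-like model of acetonitrile.

How often such an estimate holds was counted on some computed cases of the class; for further cases it may hold less often.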